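In `CC(=O)/[CH:7]=[N+:2](\C)[CH2-:3]`, C7 carries an acetyl group and is drawn doubly bonded to N2; N2 carries a methyl group and the formal positive charge, and its other neighbour C3 is a methylene end with the formal negative charge. In `COC(=O)[CH:9]=[CH2:8]`, C9 carries the methoxycarbonyl group and is drawn doubly bonded to C8, a methylene end with no further substituent. On the other side of the arrow stands `COC(=O)[C@@H:9]1[CH2:3][N:2](C)[C@@H:7](C(C)=O)[CH2:8]1`. As drawn, from left to right, this step is a 1,3-dipolar cycloaddition of an azomethine ylide to an alkene.

Two bonds form: C7-C8 joins the acetyl-bearing carbon to the methylene end of the alkene, and C3-C9 joins the methylene end of the ylide to the ester-bearing carbon. C8-C9 and C7-N2 each drop to a single bond in the same step. The drawn product holds a five-membered ring that carries both the acetyl and the ester group, and it bears no formal charges. Round that ring the atoms run N2, C3, C9, C8, C7: the acetyl-bearing C7 stands next to N2, while the ester-bearing C9 is separated from N2 by C3 and from C7 by C8. C7 and C9 are drawn with defined configurations, and the methyl group stays on N2.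

The path taken up here passes through the exo transition state, with the methoxycarbonyl group as the reference group. The path has a single stage. For all that comes next, the level is B3LYP-D3(BJ)/def2-SVP in the gas phase, the energies are given in electronic energy and a barrier is counted from the complex of the two partners, unless something else is named. Likewise, the bond orders are of Wiberg's kind, in the IAO basis.

How high is the barrier to closing C7-C8 and C3-C9? Its computed height is a 2.4 kcal/mol barrier at B3LYP-D3(BJ)/def2-SVP in the gas phase, in electronic energy, above the complex of the two partners. Beside it stands a 3.1 kcal/mol barrier at ωB97M-V/def2-TZVP//B3LYP-D3(BJ)/def2-SVP in the gas phase, in electronic energy, above the complex of the two partners.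

Where does the transition state lie on the way? 32% of the stretch of the path in which the bonds change lies before the transition state. The two forming bonds have made 25% of their change in bond order at the transition state, on average: by that measure (under 40% early, over 60% late) it is early; where it lies on the way, in per cent of the stretch, is another measure.

Now to the atom pairs C7 with C8 and C3 with C9. 32% of the way along the stretch of the path in which the bonds change, the electronic energy at B3LYP-D3(BJ)/def2-SVP in the gas phase lies 2.4 kcal/mol above the complex of the two partners; C7-C8 measures 2.27 Å (bond order 0.33), C3-C9 measures 2.48 Å (0.23).

The same two bonds, C7-C8 and C3-C9, come up once more. 98% of the way along that stretch, the energy lies at -32.0 kcal/mol; C7-C8 measures 1.61 Å (bond order 0.93), C3-C9 measures 1.72 Å (0.87). At 98% of that stretch the path is not yet at its end: the energy there lies 6.5 kcal/mol above the minimum at the product end of the path. For the whole step the calculation gives a reaction energy of -38.5 kcal/mol at B3LYP-D3(BJ)/def2-SVP in the gas phase, in electronic energy, between the minima at the two ends of the path. For steps of this kind the more reliable ωB97M-V/def2-TZVP puts the reaction energy about 9 kcal/mol lower than B3LYP-D3(BJ)/def2-SVP does, which would make it about -48 kcal/mol for this step.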